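`CS(=O)(=O)c1cnc(O[C@H]2CC[C@H]([O:1][CH:8]3[CH2:2][CH2:9][N:7]([C:6](C4(C(F)(F)F)CC4)=[O:4])[CH2:3][CH2:5]3)CC2)cn1`

We start with what hangs on the ring. At one end, N7 carries the carbonyl carbon C6 with its oxygen O4, and C6 leads on to a cyclopropane ring bearing a trifluoromethyl group. At the other end, C8 carries the ether oxygen O1, which leads to a cyclohexane ring, and across that ring a second ether oxygen links to a pyrazine ring with a methylsulfonyl group. Here is the whole molecule on the board:

`CS(=O)(=O)c1cnc(O[C@H]2CC[C@H]([O:1][CH:8]3[CH2:2][CH2:9][N:7]([C:6](C4(C(F)(F)F)CC4)=[O:4])[CH2:3][CH2:5]3)CC2)cn1`

What happens here is a piperidine ring leaving its chair. Walking around it, we pass C5, C3, N7, C9, C2 and C8, then return to C5. N7 is the only nitrogen among them, C8 sits opposite it, and the other four ring atoms are methylene carbons. We keep our eyes on this ring and treat the cyclohexane, pyrazine and cyclopropane rings as passengers. Geometries and energies were computed with OrbMol v2, a neural network potential.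

The drawing leaves several things open, and we write them down as questions. Does O1 stand axial or equatorial on C8 at the start? Does that make the starting chair the better of the two? Where does the ring end up, in the other chair or in another shape? Is N7 pyramidal or flat along the way? Does the carbonyl group stay in line with N7, or does it turn about N7-C6? Does the ring pucker deepen along the path? And what does the trip cost, in each direction?

We take the questions in order. O1 on C8 is axial in the starting chair. A chair with an axial group need not be the lower of the ring's two chairs. The ring starts as a chair and ends as a twist-boat. The angle sum at N7 moves from about 355° through 360° at the saddle point to about 360°. At the saddle point the tilt about N7-C6, counted from flat, comes to about 5°.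

The potential learned to reproduce ωB97M-V/def2-TZVPD energies and forces. In the chair the total pucker of the ring is 0.56 Å, at the saddle point 0.59 Å, in the twist-boat 0.73 Å.

The zero is the first minimum, the scale gas-phase electronic energy. On the board we now write a barrier of 5.0 kcal/mol.

Only one starting conformer was followed. Beside it we write a return barrier of 3.1 kcal/mol. The second minimum sits 1.9 kcal/mol above the first.

Other ways out of this chair, and the other chair, were not computed.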